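I start from the drawn reaction: `C[CH2:9][N:7](O)[CH:3](C)[CH:4]=[CH2:6]>>C/[CH:3]=[CH:4]\[CH3:6].C/[CH:9]=[N:7]/O`.

The forecaster thought of a retro-ene fragmentation. I check the drawing against that idea. N7 carries a hydroxyl group, an ethyl group and a butenyl group. H9 sits on C9, the ethyl carbon bonded to N7. C6 is the terminal alkene carbon. The reacting atoms H9, C9, N7, C3, C4 and C6 form a ring of six atoms at the transition state.

I commit to the list of changes. C6-H9 forms. C9-H9 breaks. N7-C3 breaks. C9-N7 rises to a double bond. C3-C4 rises to a double bond. C6-C4 drops to a single bond. The products are `C/C=C\C` and `C/C=N/O`.

Now the height of the climb, as the forecaster saw it. The forecaster reasoned that a strong carbon-hydrogen bond and a carbon-nitrogen bond would both have to break. It reasoned that cyclic delocalization would pay back only part of that cost. The forecaster thought the carbon-nitrogen bond would be weaker than a carbon-carbon analogue. It expected the oxime product to gain conjugation. The forecaster concluded that the barrier would stay below that of an all-carbon retro-ene.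

Then the geometry. The forecaster pictured the hydrogen still shared between C9 and C6. It expected C9-H9 to be stretched at the transition state. The forecaster reasoned that N7-C3 would be the weakest of the bonds involved. It expected that bond to be the more extended one. The forecaster assumed that bond breaking and bond formation would be balanced in a pericyclic transition state. It concluded that the transition state would be central, neither clearly early nor clearly late.

I turn to the calculation now, and I fix the convention once. Barriers are counted from the minimum at the reactant end of the path; unless something else is named they are given in electronic energy, in the gas phase, at M06-2X/def2-TZVP//B3LYP-D3(BJ)/def2-SVP.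

I take the climb straight away. The calculation gives a barrier in electronic energy above the minimum at the reactant end of the path at M06-2X/def2-TZVP//B3LYP-D3(BJ)/def2-SVP in the gas phase that comes to 48.6 kcal/mol. The blind forecast of 35.0 kcal/mol for the barrier in electronic energy above the minimum at the reactant end of the path at M06-2X/def2-TZVP//B3LYP-D3(BJ)/def2-SVP in the gas phase was 13.6 kcal/mol too low.

I note where the step ends. The two ends of the path are separated by a -2.5 kcal/mol reaction energy in electronic energy between the minima at the two ends of the path at M06-2X/def2-TZVP//B3LYP-D3(BJ)/def2-SVP in the gas phase.

Next I look at the saddle point. The optimised structure has a single imaginary frequency of 1062i cm-1. I look at what moves in that mode. C6-H9 makes up 50% of the stretching of the three forming and breaking bonds in the imaginary mode, and C9-H9 makes up 48% of the stretching of the three forming and breaking bonds in the imaginary mode. I check the heavy-atom bond as well. N7-C3 makes up 1% of the stretching of the three forming and breaking bonds in the imaginary mode.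

Now the lengths, one bond at a time. I begin with the carbon-hydrogen bond that breaks. The path starts with C9-H9 at 1.11 Å at the reactant end of the path. The saddle point has C9-H9 at 1.31 Å at the transition state. The forecast of 1.35 Å for C9-H9 was 0.04 Å too long, which counts as a hit.

I go to the carbon-hydrogen bond that forms. Here the structure has C6-H9 at 1.47 Å. The path ends with C6-H9 at 1.10 Å at the product end of the path. I set the two partners of the hydrogen side by side. C9-H9 at the transition state, 1.31 Å, is shorter than C6-H9, 1.47 Å.

The carbon-nitrogen bond is my third length. The path starts with N7-C3 at 1.49 Å at the reactant end of the path. In the computed saddle point I find N7-C3 at 2.14 Å at the transition state. The forecast of 2.05 Å for N7-C3 was 0.09 Å too short, which counts as a hit.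

I want bond orders next, and charges with them. The charges are IAO charges and the bond orders are of Wiberg's kind, in the IAO basis, at B3LYP-D3(BJ)/def2-SVP.

The three forming and breaking bonds come out as C6-H9 with a bond order of 0.39 at the transition state, C9-H9 with a bond order of 0.53 and N7-C3 with a bond order of 0.39. The three bonds that change order stand at C9-N7 with a bond order of 1.33, C3-C4 with a bond order of 1.46 and C6-C4 with a bond order of 1.39. I compare one pair directly. The bond order of C9-H9 at the transition state, 0.53, is larger than that of N7-C3, 0.39.

Charges I read in pairs, one atom at a time. For the moving hydrogen I have H9 with a charge of 0.10 e at the reactant end of the path and H9 with a charge of 0.12 e at the transition state. The carbon it comes from has C9 with a charge of -0.12 e at the reactant end of the path and C9 with a charge of -0.09 e at the transition state. The carbon it goes to has C6 with a charge of -0.30 e at the reactant end of the path and C6 with a charge of -0.31 e at the transition state. The nitrogen has N7 with a charge of -0.11 e at the reactant end of the path and N7 with a charge of -0.13 e at the transition state. Its departing carbon has C3 with a charge of 0.00 e at the reactant end of the path and C3 with a charge of -0.06 e at the transition state.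

How far has each bond come? C6-H9 has made 41% of its change in bond order, and C9-H9 has made 43% of its change in bond order. For the hydrogen's two bonds, at the transition state, C9-H9 and C6-H9 are about equally far along. N7-C3 has made 60% of its change in bond order at the transition state.

On the shape of the path, the path runs in one stage. The three forming and breaking bonds have made 48% of their change in bond order on average at the transition state. The blind forecast that the transition state would be central holds: this is a central transition state.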